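`C/[N:3]=[N+:1](\C)[N-:8]c1cc(F)cc(F)c1.Br[C:2]#[CH:7]>>C[N:3]1[N:1](C)[N:8](c2cc(F)cc(F)c2)[C:2](Br)=[CH:7]1`

`C/[N:3]=[N+:1](\C)[N-:8]c1ccccc1.Br[C:2]#[CH:7]>>C[N:3]1[N:1](C)[N:8](c2ccccc2)[C:2](Br)=[CH:7]1`

The pair shown is made of two reactions of a single class: from left to right as drawn, a 1,3-dipolar cycloaddition of an azimine to an alkyne each time.

Both reactions take the same alkyne, bromoacetylene, with the bromine on C2 and the hydrogen on C7. Both also take an open chain of three nitrogens, N3, N1 and N8, with a methyl group on N3 and another on N1. In that chain as drawn, N3 is double-bonded to N1, N1 carries the positive charge and N8 the negative one. The left-hand side of the 3,5-difluorophenyl member and of the phenyl member holds these two separate molecules. The right-hand side of each holds one molecule, with a five-membered ring made of N3, N1, N8, C2 and C7. Two bonds stand on the right that are absent on the left: N3-C7 and N8-C2 form. No link between two atoms is gone. N3-N1 drops to a single bond, the triple bond between C2 and C7 is drawn as a double bond in the ring, and the two formal charges are gone.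

The one changed group is the aryl ring on N8. The 3,5-difluorophenyl member has fluorine atoms on ring carbons three and five, counted from the carbon attached to N8; the phenyl member has hydrogens there. On the left-hand side, this group sits on N8, the negative end of the chain. On the right-hand side, it sits on N8 as a ring atom, bonded to N1 and C2. The group is therefore attached directly to an atom whose bonds change, and its fluorines lie further off.

Either member's reaction energy is a difference between the separate, relaxed molecules of the two sides: right-hand side less left-hand side; neither the kind of energy nor the medium changes: each number is an electronic reaction energy in the gas phase; two reaction energies within 1.0 kcal/mol of each other are too close to call; otherwise the more negative one is named as the lower; the four numbers rest on the structures optimised at B3LYP-D3(BJ)/def2-SVP.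

The reaction energies at M06-2X/def2-TZVP are -56.2 kcal/mol (the 3,5-difluorophenyl member) and -57.3 kcal/mol (the phenyl member); the difference comes to 1.1 kcal/mol, and the lower value belongs to the phenyl member.

The 3,5-difluorophenyl member has a reaction energy of -60.2 kcal/mol at ωB97M-V/def2-TZVP, the phenyl member one of -61.1 kcal/mol; neither is named as the lower, since 0.9 kcal/mol is too close to call.

Run the phenyl member's reaction forwards and the 3,5-difluorophenyl member's backwards, on paper: the energy of that exchange is the phenyl member's reaction energy less the 3,5-difluorophenyl member's.

The 3,5-difluorophenyl member's reaction energy shifts by -4.0 kcal/mol between M06-2X/def2-TZVP and ωB97M-V/def2-TZVP; the phenyl member's shifts by -3.8 kcal/mol; the difference was -1.1 kcal/mol and becomes -0.9 kcal/mol: a change of 0.2 kcal/mol.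

The count for this class covers 570 pairs built from 377 reactions: one reaction energy shifts by 2.8 kcal/mol and a pair's difference by 0.3 kcal/mol (median sizes); in eight pairs out of ten the difference changes by 0.7 kcal/mol at most; a lower member is named at M06-2X/def2-TZVP in 473 pairs; at ωB97M-V/def2-TZVP that member stays lower in 444, gives way in none, and the call is too close in 29; this pair was itself counted.

If a further pair from the class is to be judged, estimate the difference at ωB97M-V/def2-TZVP by the one at M06-2X/def2-TZVP; eight times out of ten the two lie within 0.7 kcal/mol; of the 473 ranked pairs the ranking survives in 444; one reaction energy alone shifts by 2.8 kcal/mol in the median, at least double the 0.3 kcal/mol of a difference; the counts compare one setting with the other and give no verdict on either level.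

For this pair the rule is off by 0.2 kcal/mol, a miss within the 0.7 kcal/mol that covers eight pairs in ten; the phenyl member lies lower at M06-2X/def2-TZVP, while at ωB97M-V/def2-TZVP no lower member can be named.

How often such an estimate holds was counted on some computed cases of the class; for further cases it may hold less often.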